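I start from the drawing: `CS(=O)(=O)[C:5]([CH:9]=[CH2:4])=[CH2:7].CC/[CH:6]=[N:8]/C>>CC[C@H:6]1[CH2:7][C:5](S(C)(=O)=O)=[CH:9][CH2:4][N:8]1C`. A methylsulfonyl group sits on C5. C5 also carries the methylene end C7 and is linked to C9. C9 carries the methylene end C4. On the other partner, an ethyl group sits on C6 and a methyl group sits on N8. Two bonds must form: C7-C6 and C4-N8. C5-C9 rises to a double bond. C7-C5 drops to a single bond. C9-C4 drops to a single bond. C6-N8 drops to a single bond. The product ring holds six atoms: C6, C7, C5, C9, C4 and N8.

As drawn, from left to right, this step is a hetero-Diels-Alder reaction of a diene with a heterodienophile.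

One would expect the sulfonyl group to make the diene electron poor. The forecaster reasoned that such a diene should pair best with a partner whose filled orbital is high. It reasoned that the nitrogen lone pair and the alkyl groups would raise the filled level of the imine enough. That match should bring the barrier somewhat below that of an unactivated diene with an alkene. The forecaster judged that the imine would be only moderately reactive. The forecaster reasoned that trading two pi bonds for two new single bonds and closing a ring would be strongly downhill. It thought that losing a carbon-nitrogen double bond would cost slightly against the all-carbon case. It thought the sulfonyl group would add not much stabilisation to the product alkene.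

I need a number now. The level is ωB97M-V/def2-TZVP//B3LYP-D3(BJ)/def2-SVP in the gas phase, the energies are given in electronic energy and a barrier is counted from the separated molecules, unless something else is named. The path computed for this step runs through the endo saddle point, though the exo one is lower in energy. The calculation gives a barrier of 22.2 kcal/mol at ωB97M-V/def2-TZVP//B3LYP-D3(BJ)/def2-SVP in the gas phase, in electronic energy, above the separated molecules. The blind forecast of 24.0 kcal/mol for the barrier in electronic energy above the separated molecules at ωB97M-V/def2-TZVP//B3LYP-D3(BJ)/def2-SVP in the gas phase proved 1.8 kcal/mol too high, which counts as a hit.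

I move on to the kind of energy. Zero-point energy comes in next, and I get a barrier of 24.2 kcal/mol at ωB97M-V/def2-TZVP//B3LYP-D3(BJ)/def2-SVP in the gas phase, in electronic energy with zero-point energy, above the separated molecules. Enthalpy is the next stop, with a barrier of 23.3 kcal/mol at ωB97M-V/def2-TZVP//B3LYP-D3(BJ)/def2-SVP in the gas phase, in enthalpy, above the separated molecules. I take the free energy of activation as the free energy of the saddle point minus that of the separated molecules, the quantity that enters a rate. The harmonic treatment comes to a barrier of 37.8 kcal/mol at ωB97M-V/def2-TZVP//B3LYP-D3(BJ)/def2-SVP in the gas phase, in free energy (harmonic, 1 atm), above the separated molecules. The low modes get their own treatment, which brings me to a barrier of 38.3 kcal/mol at ωB97M-V/def2-TZVP//B3LYP-D3(BJ)/def2-SVP in the gas phase, in free energy (low modes after Grimme, 1 atm), above the separated molecules. A change of standard state gives a barrier of 35.9 kcal/mol at ωB97M-V/def2-TZVP//B3LYP-D3(BJ)/def2-SVP in the gas phase, in free energy (harmonic, 1 M), above the separated molecules. With the low modes treated again, I land on a barrier of 36.5 kcal/mol at ωB97M-V/def2-TZVP//B3LYP-D3(BJ)/def2-SVP in the gas phase, in free energy (low modes after Grimme, 1 M), above the separated molecules.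

Now the level. I keep the geometries and change only the energy calculation. Level after level on the same structures (the saddle point and the minima on both sides, from B3LYP-D3(BJ)/def2-SVP), the barrier in electronic energy above the separated molecules in the gas phase reads 14.8 kcal/mol at B3LYP-D3(BJ)/def2-SVP, 27.0 kcal/mol at B3LYP/6-31G(d), 15.8 kcal/mol at B3LYP-D3(BJ)/6-31G(d), 21.5 kcal/mol at ωB97X-D/6-311+G(d,p) and 22.2 kcal/mol at ωB97M-V/def2-TZVP. I measure each gap on its own. With B3LYP-D3(BJ)/def2-SVP as the reference, B3LYP/6-31G(d)//B3LYP-D3(BJ)/def2-SVP gives a barrier, counted from the separated molecules, that is 12.2 kcal/mol higher, in electronic energy in the gas phase. Next, with B3LYP-D3(BJ)/def2-SVP as the reference, B3LYP-D3(BJ)/6-31G(d)//B3LYP-D3(BJ)/def2-SVP moves the barrier, counted from the separated molecules, by no more than 1.0 kcal/mol, in electronic energy in the gas phase: the two values count as about the same. And with B3LYP-D3(BJ)/def2-SVP as the reference, ωB97X-D/6-311+G(d,p)//B3LYP-D3(BJ)/def2-SVP gives a barrier, counted from the separated molecules, that is 6.7 kcal/mol higher, in electronic energy in the gas phase.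

Where does the step lead? The path reaches a reaction energy of -32.6 kcal/mol at ωB97M-V/def2-TZVP//B3LYP-D3(BJ)/def2-SVP in the gas phase, in electronic energy, between the minima at the two ends of the path. The geometry's own level has a reaction energy of -29.5 kcal/mol at B3LYP-D3(BJ)/def2-SVP in the gas phase, in electronic energy, between the minima at the two ends of the path. I also note a reaction energy of -36.8 kcal/mol at ωB97M-V/def2-TZVP//B3LYP-D3(BJ)/def2-SVP in the gas phase, in electronic energy, between the separate, relaxed molecules of the two sides. As for the reaction energy, the blind forecast of -30.0 kcal/mol for the reaction energy in electronic energy between the separate, relaxed molecules of the two sides at ωB97M-V/def2-TZVP//B3LYP-D3(BJ)/def2-SVP in the gas phase proved 6.8 kcal/mol too high.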